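`CC(=O)N(C)[C@H]1C[C@@H:9]2[CH:4]=[N:3][C@@:2]1(C)[N:1]=[N:5]2`

The bonds to settle are C2-N1 and N5-C9, and the reaction as drawn is `CC(=O)N(C)[C@H]1C[C@@H:9]2[CH:4]=[N:3][C@@:2]1(C)[N:1]=[N:5]2>>CC(=O)N(C)[C@H]1C[CH:9]=[CH:4][N:3]=[C:2]1C.[N:5]#[N:1]`. Both of these bonds break. No pair of atoms that stands apart in the reactant comes to be bonded in the products, so the drawing marks no bond that forms. The step drawn here, read from left to right, is a retro-Diels-Alder loss of dinitrogen from the bicyclic adduct of an azine and an alkene.

What is the reactant? It is `CC(=O)N(C)[C@H]1C[C@@H:9]2[CH:4]=[N:3][C@@:2]1(C)[N:1]=[N:5]2`, a bicyclic molecule with C2 and C9 as its two bridgehead atoms. Three bridges of two atoms each link these bridgeheads. One bridge is N1 and N5, joined by a double bond. Another is N3 and C4, also joined by a double bond. The third is a pair of saturated carbons: a ring carbon that bears the amide nitrogen, bonded to C2, and a methylene carbon, bonded to C9. The ring that runs through C2, N1, N5, C9, C4 and N3 has six atoms.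

What comes out of it? N1 and N5 leave as dinitrogen, `N#N`. The atoms that stay make up `CC(=O)N(C)[C@H]1C[CH:9]=[CH:4][N:3]=[C:2]1C`, a single ring of six atoms with N3 as its one nitrogen.

What happens to the bonds that remain among the reacting atoms? N1-N5 rises to a triple bond. C2-N3 rises to a double bond. C9-C4 rises to a double bond. C4-N3 drops to a single bond. The chain C2, N3, C4, C9 of the product therefore has a double bond at each end and a single bond in the middle.

What does the step bear at these atoms? C2 carries a methyl group and has no hydrogen. C9 and C4 carry one hydrogen each, and N3 carries no group. Next to C2 stands the ring carbon with the amide nitrogen, which in turn bears a methyl group and an acetyl group. Next to C9 stands the methylene carbon. The amide group is drawn alike on both sides. The reactant is drawn with a defined configuration at C2, at C9 and at the amide-bearing carbon, and the product keeps one at the amide-bearing carbon alone.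

How far along its path, then, does the saddle point of this step stand?

Counted from the minimum at the reactant end of the path, the energies are electronic, at B3LYP-D3(BJ)/def2-SVP in the gas phase; how far a bond has come is measured by the share made of its change in Wiberg bond order from end to end of the path. The step has a barrier of 7.6 kcal/mol and a reaction energy of -34.5 kcal/mol. The saddle point has C2-N1 at 1.81 Å (bond order 0.57) and N5-C9 at 1.84 Å (bond order 0.57).

The 376 steps of its class, computed alike, have a median of 39% for how far the two breaking bonds have come at the saddle point, and eight of ten lie between 36% and 42%; here it is 39% on the mean: this step lies inside that span. Up to a reaction energy of -35.3 kcal/mol, their median, these steps make up the more downhill half, with saddle points at a median of 38%; the other half at 39%: within a point of each other: in this class the two halves do not part; this step is of the less downhill half. Three classes computed alike, in the order of their median reaction energies, each with that median and with the median of how far the bonds have come at its saddle points: this step's class, 376 steps: -35.3 kcal/mol, 39%; a 6 pi electrocyclic ring closure, 176 steps: -22.7 kcal/mol, 40%; a Diels-Alder reaction of an azine with an alkene, 422 steps: -5.7 kcal/mol, 42%. Within 3 points of the median of this step's class: there lie eight of ten or more of its steps, and so much a next step of the class has to allow for. At the more reliable ωB97M-V/def2-TZVP the median reaction energy for the Diels-Alder reaction of an azine with an alkene would be about -12 kcal/mol in place of -5.7 kcal/mol.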